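Student: How can one saddle point have several barriers, and which of them is the barrier of this step?

Tutor: Begin with the structures: `n1(c(=O)[c:7]([O-:8])cc(-c2ccc(OC)cc2)c1-c1ccncc1)C.[CH3:3][Br:6]>>[c:7]1(cc(c(n(C)c1=O)-c1ccncc1)-c1ccc(OC)cc1)[O:8][CH3:3].[Br-:6]`. On the left, O8 carries the negative charge and sits on C7, a ring carbon. One neighbour of C7 in that ring is a carbon bearing a hydrogen, and the other is the carbonyl carbon. Further round the same ring stand a nitrogen with a methyl group, a pyridyl group and a methoxyphenyl group. C3 is a methyl carbon with three hydrogens, and its fourth bond goes to Br6.

In kind, the step is a halide displacement at carbon by an aryloxide.

O8-C3 forms and C3-Br6 breaks, and on the right Br6 is a bromide anion. How high does the saddle point between the two sides lie? Which kind of energy does that height belong to, and from which zero is it counted?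

Let us fix one setting for a moment. Barriers count from the separated molecules, in gas-phase electronic energy, except where stated. Structures and energies are those of a neural network potential named OrbMol v2. Here this step has a barrier that comes to 3.9 kcal/mol above the separate molecules, in electronic energy. A single starting conformer lies behind the barrier.

The next kind to place is free energy. Its low modes are treated after Grimme: each vibration's entropy lies between that of a harmonic oscillator and that of a free rotor, and the softer the vibration, the closer to the rotor, while zero-point energy and enthalpy stay harmonic. Now for the shift: the barrier measured from the isolated molecules goes up by 12.3 kcal/mol when free energy (Grimme's treatment of low modes, 1 atm and 298 K) takes the place of electronic energy. The step then has a barrier that comes to 16.2 kcal/mol above the separate molecules, in free energy.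

From where is the climb counted? Two partners offer two candidates for the zero, and you should always ask which one a quoted number uses. The electronic barrier is 9.0 kcal/mol higher from the complex of the two partners than from the separate molecules. The electronic figure on this second count is a barrier that comes to 12.9 kcal/mol above the complex of both partners, in electronic energy. The free-energy figure on the same count is a barrier that comes to 14.7 kcal/mol above the partners' complex, in free energy. The potential mimics ωB97M-V in def2-TZVPD.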